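`Br[C:2]([CH:3]=[CH2:7])=[CH2:5].CC(=O)OC[CH:9]=[O:6]>>CC(=O)OC[C@H:9]1[CH2:5][C:2](Br)=[CH:3][CH2:7][O:6]1`

`Br[C:2]([CH:3]=[CH2:7])=[CH2:5].c1coc([CH:9]=[O:6])n1>>Br[C:2]1=[CH:3][CH2:7][O:6][C@@H:9](c2ncco2)[CH2:5]1`

Taken from left to right as drawn, each of the two reactions is a hetero-Diels-Alder reaction of a diene with a heterodienophile.

The diene is the same in the acetoxymethyl member and the oxazol-2-yl member: a chain of four carbons running C5, C2, C3, C7, with a bromine on C2. It stands on the left-hand side of each reaction beside an aldehyde, whose carbon C9 is double-bonded to O6. The right-hand side of each is one molecule, built around a six-membered ring of C9, C5, C2, C3, C7 and O6. That ring has two bonds the left-hand side lacks: C5-C9 forms and C7-O6 forms. No bond is lost outright: C5-C2 drops to a single bond, C3-C7 drops to a single bond and C9-O6 drops to a single bond. C2-C3 rises to a double bond, the one double bond in the ring. The one group that is changed sits on C9, an atom whose bonds change, on both sides. In the acetoxymethyl member it is the acetoxymethyl group, in the oxazol-2-yl member the oxazol-2-yl ring. On the left-hand side it is attached to the aldehyde carbon, on the right-hand side to the ring carbon bonded to O6 and C5.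

Two reaction energies within 1.0 kcal/mol of each other are too close to call; otherwise the more negative one is named as the lower; the reaction energies compared are electronic ones, for the gas phase; structures are not part of the comparison: reactants and products are those optimised at B3LYP-D3(BJ)/def2-SVP for both levels; either member's reaction energy is a difference between the separate, relaxed molecules of the two sides: right-hand side less left-hand side.

The acetoxymethyl member's reaction energy at B3LYP-D3(BJ)/def2-SVP amounts to -30.9 kcal/mol, the oxazol-2-yl member's to -27.5 kcal/mol: a difference of 3.4 kcal/mol, and the acetoxymethyl member lies lower.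

For the reaction energy at ωB97M-V/def2-TZVP the calculation returns -29.3 kcal/mol for the acetoxymethyl member and -29.2 kcal/mol for the oxazol-2-yl member: too close to call, the difference being 0.1 kcal/mol.

On paper, the oxazol-2-yl member's reaction forwards and the acetoxymethyl member's backwards add up to an exchange, whose energy is the oxazol-2-yl member's reaction energy less the acetoxymethyl member's.

As the level changes, the acetoxymethyl member's reaction energy shifts by +1.6 kcal/mol, the oxazol-2-yl member's by -1.7 kcal/mol; with its sign, the difference is +3.4 kcal/mol before and +0.1 kcal/mol after the change, 3.3 kcal/mol apart.

The count for this class covers 1,499 pairs built from 1,358 reactions: by size, reaction energies shift by 1.3 kcal/mol in the median and differences change by 0.5 kcal/mol; eight in ten differences change by no more than 1.3 kcal/mol; 1,075 pairs can be ranked at B3LYP-D3(BJ)/def2-SVP, and at ωB97M-V/def2-TZVP the ranking is unchanged in 960, reversed in 2 and lost, as too close, in 113; the pairs counted for the class include this pair.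

Given a further pair from this class, carry the difference at B3LYP-D3(BJ)/def2-SVP over unchanged; eight times out of ten the difference at ωB97M-V/def2-TZVP lies within 1.3 kcal/mol of that; the ranking is kept in 960 of 1,075 ranked pairs; a difference changes by 0.5 kcal/mol in the median, a reaction energy on its own shifts by 1.3 kcal/mol: at least twice as much; the accuracy of either level is not what these counts test.

For this pair the rule is off by 3.3 kcal/mol, a miss outside the 1.3 kcal/mol that covers eight pairs in ten; the ranking that can be given at B3LYP-D3(BJ)/def2-SVP, with the acetoxymethyl member lower, is too close to call at ωB97M-V/def2-TZVP.

How often such an estimate holds was counted on some computed cases of the class; for further cases it may hold less often.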